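`C[N:8]=[N+:7]=[N-:3].c1coc(C[C:5]#[CH:9])n1>>C[n:8]1[n:7][n:3][cH:9][c:5]1Cc1ncco1`

`C=C[N:8]=[N+:7]=[N-:3].c1coc(C[C:5]#[CH:9])n1>>C=C[n:8]1[n:7][n:3][cH:9][c:5]1Cc1ncco1`

One class holds both reactions shown: taken from left to right as drawn, either one is a 1,3-dipolar cycloaddition of an azide to an alkyne.

The methyl member and the vinyl member have one and the same alkyne on the left-hand side, `[CH:9]#[C:5]Cc1ncco1`: C9 is its terminal carbon, with one hydrogen, and C5, the other alkyne carbon, carries a methylene link to an oxazole ring. Beside that alkyne on the left-hand side of each reaction stands an organic azide, a separate molecule whose three nitrogens run in a chain from N8 through N7 to N3, with a positive formal charge on N7 and a negative one on N3. On the right-hand side stands one molecule, and those formal charges are gone. Two new bonds, N8-C5 and N3-C9, close a triazole ring of five atoms: N8, N7, N3, C9 and C5. N7-N3 and C5-C9, drawn as a double and a triple bond on the left-hand side, are ring bonds on the right-hand side. The one group that is changed is the group on N8: a methyl group in the methyl member, `C[N:8]=[N+:7]=[N-:3]`, and a vinyl group in the vinyl member, `C=C[N:8]=[N+:7]=[N-:3]`. On each side that group sits directly on N8, an atom whose bonds change: at the end of the azide chain on the left-hand side, and on the ring nitrogen of the new N8-C5 bond on the right-hand side.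

The same structures, those optimised in the gas phase, are used in both media; both reaction energies are defined alike: the difference between the separate, relaxed molecules of the two sides, with the left-hand side subtracted; lower means further towards the negative; at 1.0 kcal/mol or less apart, two reaction energies are too close to call; the four reaction energies are electronic energies, computed at B3LYP-D3(BJ)/def2-SVP.

In the gas phase the reaction energy of the methyl member is -78.2 kcal/mol and that of the vinyl member -74.2 kcal/mol: a difference of 4.0 kcal/mol, and the methyl member lies lower.

In a conductor-like polarizable continuum model of toluene the methyl member shows a reaction energy of -78.6 kcal/mol, the vinyl member one of -74.6 kcal/mol: a difference of 4.0 kcal/mol, and the methyl member lies lower.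

On paper, the vinyl member's reaction forwards and the methyl member's backwards add up to an exchange, whose energy is the vinyl member's reaction energy less the methyl member's.

The shifts from the gas phase to the conductor-like model of toluene are -0.4 kcal/mol (the methyl member) and -0.4 kcal/mol (the vinyl member): the difference stays at +4.0 kcal/mol, the same to the tenth.

The count for this class covers 420 pairs built from 327 reactions: signs aside, the median is 0.6 kcal/mol for a reaction energy's shift and 0.2 kcal/mol for a difference's change, and 0.6 kcal/mol bounds the change in eight pairs out of ten; ranking is possible in the gas phase for 264 pairs: in the conductor-like model of toluene the ranking comes out the same in 237, opposite in none, too close to call in 27; this pair is part of that count.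

For one more pair from the class, the difference in the gas phase is kept as the estimate in the conductor-like model of toluene, with 0.6 kcal/mol either way covering eight cases out of ten; the ranking is kept in 237 of 264 ranked pairs; one reaction energy alone shifts by 0.6 kcal/mol in the median, at least double the 0.2 kcal/mol of a difference; whether the continuum model is right in itself, these counts do not say.

In this pair the difference is the same to the tenth at both settings, within the rule's 0.6 kcal/mol; the methyl member stays the lower member, in the gas phase and in the conductor-like model of toluene.

How often such an estimate holds was counted on some computed cases of the class; for further cases it may hold less often.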